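In `C[N:6]([CH3:3])[CH2:7]C#N>>C[N+:6]([CH2-:3])=[CH:7]C#N.[H][H]` three bonds do the work as drawn: H3-H7 forms, while C3-H3 and C7-H7 break. Which other reactions change the same bonds, and how high do their barriers run?

Start with the molecule itself. The reactant `C[N:6]([CH3:3])[CH2:7]C#N` has the nitrogen N6 in the middle, carrying two one-carbon groups and the carbon C7, which bears the cyano group. One hydrogen, H3, sits on C3; the other, H7, sits on C7. The two carbons are not joined to one another; N6 stands between them. The two hydrogens leave as `[H][H]`, and what stays behind is `[CH2-:3][N+:6](C)=[CH:7]C#N`, drawn with a positive charge on N6, a negative charge on C3, and a double bond from N6 to C7. One molecule goes in and two come out.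

What makes a set of reactions comparable to this one?

The members of the class share this much: H3-H7 forms, C3-H3 and C7-H7 break, and N6-C3 changes its bond order, from one reactant molecule, in the data set of Grambow, Pattanaik and Green, computed anew at B3LYP-D3(BJ)/def2-SVP. Nothing else is shared by rule. The numbers of the class are counted over 35 of the reactions of this class from the data set of Grambow, Pattanaik and Green that we have computed anew, each with a path of our own that joins its two ends.

Before the energies, a word on how they are counted: unless something else is named, an energy here is an electronic energy at ωB97M-V/def2-TZVP on geometries from B3LYP-D3(BJ)/def2-SVP in the gas phase, and a barrier is counted from the minimum at the reactant end of the path. The middle of the collection is a median barrier of the class of 89.1 kcal/mol in electronic energy above the minimum at the reactant end of the path. Toward one edge stands a 10th-percentile barrier of the class of 78.1 kcal/mol, and toward the other a 90th-percentile barrier of the class of 92.9 kcal/mol.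

What does that collection say about our aminonitrile before its own saddle point has been looked at? Here the class card's estimate of 89.1 kcal/mol for the barrier in electronic energy above the minimum at the reactant end of the path at ωB97M-V/def2-TZVP//B3LYP-D3(BJ)/def2-SVP in the gas phase, made without this reaction, came out 20.4 kcal/mol too high. How good is this way of estimating across the collection? The check gives a mean absolute error of 5.1 kcal/mol for the card's own estimate of the barrier in electronic energy (the median of the other members), each member left out in turn.

Now the case itself. For the loss of the two hydrogens from `C[N:6]([CH3:3])[CH2:7]C#N` the calculation finds a 68.7 kcal/mol barrier in electronic energy above the minimum at the reactant end of the path at ωB97M-V/def2-TZVP//B3LYP-D3(BJ)/def2-SVP in the gas phase. Across the whole path it comes to a reaction energy of 52.2 kcal/mol in electronic energy between the minima at the two ends of the path at ωB97M-V/def2-TZVP//B3LYP-D3(BJ)/def2-SVP in the gas phase. Where along the path does the top lie? For the wording on bonds, by bond order is meant the Wiberg bond order in the IAO basis, at B3LYP-D3(BJ)/def2-SVP. On that basis, the saddle point is late. How do the two breaking bonds stand against one another there? In the optimised structure, at the transition state, C7-H7 and C3-H3 are about equally far along. And for the bond from C3 to its hydrogen set against the new bond between the hydrogens, at the transition state, C3-H3 and H3-H7 are about equally far along.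

The lengths come next, and the same game can be played with them. For the bond between the two hydrogens the collection has a median H3-H7 length of 0.90 Å at the transition states of the class and a 90th-percentile H3-H7 length of 0.93 Å. For the bond at C3 it has a 90th-percentile C3-H3 length of 2.01 Å. How do the estimates for this one reaction turn out? For the new bond, the class card's estimate of 0.90 Å for H3-H7 at the transition state, made without this reaction, came out 0.04 Å too short. For the bond at the carbon that ends up with the negative charge, the class card's estimate of 1.89 Å for C3-H3 at the transition state, made without this reaction, came out 0.25 Å too long. For the bond at the carbon with the cyano group, the class card's estimate of 1.72 Å for C7-H7 at the transition state, made without this reaction, came out exactly right. The saddle point of this reaction itself shows lengths of 0.94 Å for H3-H7 and 1.64 Å for C3-H3 and 1.72 Å for C7-H7 at the transition state. Which of the two bonds to carbon is stretched further there? By the geometry, C7-H7 at the transition state, 1.72 Å, is longer than C3-H3, 1.64 Å.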